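`O=[C:4]([CH:8]=[N+:5]=[N-:9])[CH2:3]CC(F)F>>[N:9]#[N:5].O=[C:4]=[CH:8][CH2:3]CC(F)F`

`O=[C:4]([CH:8]=[N+:5]=[N-:9])[CH2:3]CC1CCC1>>[N:9]#[N:5].O=[C:4]=[CH:8][CH2:3]CC1CCC1`

The two reactions shown share their class: either one, taken from left to right as drawn, is a Wolff rearrangement.

The single change between the two structures is the group at the end of the chain: the difluoromethyl member carries a difluoromethyl group where the cyclobutyl member carries a cyclobutyl ring. The left-hand side of each reaction is one molecule, a diazo ketone. In it, the carbonyl carbon C4 is bonded to the methylene carbon C3 and to C8, and C8 bears a hydrogen and the diazo unit of N5 and N9. The right-hand side holds two molecules: molecular nitrogen, made up of N5 and N9, and a ketene, with C4 double-bonded to oxygen and to C8, and with C3 on C8. In both reactions C3-C8 forms, a bond that the left-hand side lacks. C3-C4 breaks, and C8-N5 breaks. C4-C8 rises to a double bond, and N5-N9 rises to a triple bond. The changed group stands on no labelled atom on either side. On the left-hand side it is joined to an unlabelled methylene carbon, and that carbon is joined to C3, an atom whose bonds change. On the right-hand side the same one carbon stands between the group and C3, which is now bonded to C8.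

Structures are not part of the comparison: reactants and products are those optimised at B3LYP-D3(BJ)/def2-SVP for both levels; which member has the lower, that is the more negative, reaction energy is said only for differences above 1.0 kcal/mol; a reaction energy is, for both members, the difference between the separate, relaxed molecules of the two sides, left-hand side subtracted from right-hand side; what is compared throughout is the electronic reaction energy in the gas phase.

The difluoromethyl member has a reaction energy of -20.0 kcal/mol at B3LYP-D3(BJ)/def2-SVP, the cyclobutyl member one of -21.4 kcal/mol; the two differ by 1.4 kcal/mol, with the cyclobutyl member the lower.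

The reaction energies at B3LYP-D3(BJ)/def2-TZVP are -26.0 kcal/mol (the difluoromethyl member) and -27.1 kcal/mol (the cyclobutyl member); the difference comes to 1.1 kcal/mol, and the lower value belongs to the cyclobutyl member.

Run the cyclobutyl member's reaction forwards and the difluoromethyl member's backwards, on paper: the energy of that exchange is the cyclobutyl member's reaction energy less the difluoromethyl member's.

The difluoromethyl member's reaction energy shifts by -6.0 kcal/mol between B3LYP-D3(BJ)/def2-SVP and B3LYP-D3(BJ)/def2-TZVP; the cyclobutyl member's shifts by -5.7 kcal/mol; the difference reads -1.4 kcal/mol at B3LYP-D3(BJ)/def2-SVP and -1.1 kcal/mol at B3LYP-D3(BJ)/def2-TZVP and so changes by 0.3 kcal/mol.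

Within the class (135 counted pairs from 108 reactions), 0.4 kcal/mol is the median size of a difference's change, 5.7 kcal/mol that of a reaction energy's shift; in eight pairs out of ten the change is 0.8 kcal/mol or less; 63 pairs can be ranked at B3LYP-D3(BJ)/def2-SVP, and at B3LYP-D3(BJ)/def2-TZVP the ranking is unchanged in 53, reversed in none and lost, as too close, in 10; that count includes this pair.

Looking ahead to the next pair of this class, the difference at B3LYP-D3(BJ)/def2-TZVP can be put equal to the one at B3LYP-D3(BJ)/def2-SVP, a rule that is off by 0.8 kcal/mol or less eight times out of ten; the ranking is kept in 53 of 63 ranked pairs; one reaction energy alone shifts by 5.7 kcal/mol in the median, at least double the 0.4 kcal/mol of a difference; whether either level is right in itself, these counts do not say.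

In this pair the difference changes by 0.3 kcal/mol, within the rule's 0.8 kcal/mol; and the cyclobutyl member keeps the lower reaction energy from B3LYP-D3(BJ)/def2-SVP to B3LYP-D3(BJ)/def2-TZVP.

How often such an estimate holds was counted on some computed cases of the class; for further cases it may hold less often.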